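How high is the barrier in `C[S:2]Cc1cc(F)cc(F)c1.COC(=O)[CH2:6][Br:4]>>COC(=O)[CH2:6][S@+:2](C)Cc1cc(F)cc(F)c1.[Br-:4]`, and what does its transition state look like?

Let us take that slowly, and start with the forecaster's first thought on seeing these structures: neutral molecules should go over to an ion pair. The forecaster reasoned that charge would already be partly developed at the transition state. A polar medium should therefore favour that point, and it should bring the barrier down.

Before we go on, we need names for the atoms. The step drawn here, read from left to right, is a bimolecular alkylation of a sulfide by an alkyl halide to a sulfonium salt. To fix the labels, partner A is `C[S:2]Cc1cc(F)cc(F)c1`, which bears S2, and partner B is `COC(=O)[CH2:6][Br:4]`, which bears Br4 and C6. S2 carries a methyl group and a benzyl group, whose ring bears two fluorine atoms. C6 is a methylene carbon that carries Br4 and the ester group. S2-C6 forms and C6-Br4 breaks.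

Now back to the forecaster's reasoning, one partner at a time. The forecaster judged the carbon next to the ester to be a very good electrophile. The carbonyl group should overlap with the orbital developing at C6, and it should lower the energy of the transition state. Bromide should be an excellent leaving group on a primary carbon. The forecaster thought of the sulfide as a soft nucleophile, well matched to a soft carbon. The two fluorine atoms should pull a little electron density away from S2, and that should make it only slightly less nucleophilic. The forecaster concluded that the barrier would sit beneath that of an unactivated alkyl bromide, and it guessed a value for it. The forecaster pictured C6-Br4 stretched beyond its normal length, and it guessed a length for that bond. S2-C6 should still be long at that point, and the forecaster guessed a value for it as well. The forecaster concluded that the transition state would be central.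

Now open the calculation and follow the path. The path runs in one stage, and its saddle point has a single imaginary frequency of 396i cm-1. Of the stretching of the two forming and breaking bonds in the imaginary mode, S2-C6 makes up 53%.

Turn next to the bond that breaks. Here the calculation has C6-Br4 measuring 1.98 Å at the reactant end of the path, then C6-Br4 measuring 2.51 Å at the transition state. The forecast of 2.40 Å for C6-Br4 came out 0.11 Å too short, which counts as a hit.

Now take the bond that forms, read from the other side of the arrow. The optimised structures have S2-C6 measuring 1.83 Å at the product end of the path and S2-C6 measuring 2.43 Å at the transition state. For this bond, the forecast of 2.50 Å for S2-C6 came out 0.07 Å too long, which counts as a hit.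

Bond orders and charges come next, and the bond orders are of Wiberg's kind, in the IAO basis and the charges are IAO charges, at B3LYP-D3(BJ)/ma-def2-SVP (with p functions on hydrogen). The saddle point shows an S2-C6 bond order of 0.41 at the transition state and a C6-Br4 bond order of 0.43. How far have the two bonds come? S2-C6 stands at 42% of its change in bond order, and C6-Br4 stands at 55% of its change in bond order. The two forming and breaking bonds have made 49% of their change in bond order on average. The blind forecast that the transition state would be central holds: the saddle point is central.

Where does the charge go? Watch Br4 along the path, which has a charge of -0.08 e on Br4 at the reactant end of the path and a charge of -0.57 e on Br4 at the transition state. S2 shows a charge of 0.06 e on S2 at the reactant end of the path and a charge of 0.34 e on S2 at the transition state. Counted over whole molecules, partner A has given up 0.41 e of charge at the transition state, and partner B has taken up 0.41 e of charge at the transition state.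

That leaves the energies, which is what you asked about. Barriers are counted from the separated molecules; unless something else is named they are given in electronic energy, in a conductor-like polarizable continuum model of acetonitrile, at ωB97M-V/def2-TZVP//B3LYP-D3(BJ)/ma-def2-SVP (with p functions on hydrogen); the geometries were optimised in that medium too. From one side of the arrow to the other, the calculation arrives at a reaction energy in electronic energy between the separate, relaxed molecules of the two sides at ωB97M-V/def2-TZVP//B3LYP-D3(BJ)/ma-def2-SVP (with p functions on hydrogen) in a conductor-like polarizable continuum model of acetonitrile that comes to -4.9 kcal/mol. The 0.5 kcal/mol of electronic energy to distort partner A, the 24.5 kcal/mol of electronic energy to distort partner B and the electronic interaction energy of -17.3 kcal/mol between them add up to the barrier of 7.7 kcal/mol in electronic energy above the separated molecules at B3LYP-D3(BJ)/ma-def2-SVP (with p functions on hydrogen) in a conductor-like polarizable continuum model of acetonitrile.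

Your question itself has its answer in a 16.2 kcal/mol barrier in electronic energy above the separated molecules at ωB97M-V/def2-TZVP//B3LYP-D3(BJ)/ma-def2-SVP (with p functions on hydrogen) in a conductor-like polarizable continuum model of acetonitrile. The blind forecast of 14.0 kcal/mol for the barrier in electronic energy above the separated molecules at ωB97M-V/def2-TZVP//B3LYP-D3(BJ)/ma-def2-SVP (with p functions on hydrogen) in a conductor-like polarizable continuum model of acetonitrile came out 2.2 kcal/mol too low.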